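The azide `CC[N:8]=[N+:2]=[N-:5]` carries an ethyl group on N8, which is joined through the central, formally positive N2 to the terminal, formally negative N5. The alkyne `[CH:7]#[C:4]B(OC)OC` has a boron atom with two methoxy groups on C4 and a single hydrogen on C7. In the product `CC[n:8]1[n:2][n:5][cH:7][c:4]1B(OC)OC` a five-membered ring holds N8, N2, N5, C7 and C4, so the ethyl-bearing nitrogen and the boron-bearing carbon end up as neighbours. Two bonds form: N8-C4 is a new bond, and N5-C7 is a new bond. The labelled equation is `CC[N:8]=[N+:2]=[N-:5].COB(OC)[C:4]#[CH:7]>>CC[n:8]1[n:2][n:5][cH:7][c:4]1B(OC)OC`.

The saddle point of this step and the minima on both sides of it were optimised at B3LYP-D3(BJ)/def2-SVP in the gas phase, and each of the other levels is a single point on those structures. How high is the barrier at the level of the geometries? What do the other three levels give for it, and how do the reaction energies come out?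

A convention is needed for the energies: what follows is electronic energy at B3LYP-D3(BJ)/def2-SVP in the gas phase wherever nothing else is named, with each barrier counted from the complex of the two partners. For the ring closure the optimisation level yields a barrier in electronic energy above the complex of the two partners at B3LYP-D3(BJ)/def2-SVP in the gas phase that comes to 18.0 kcal/mol. The single points on the same structures give a barrier in electronic energy above the complex of the two partners at B3LYP/def2-SVP//B3LYP-D3(BJ)/def2-SVP in the gas phase that comes to 19.1 kcal/mol. The next level in the series gives a barrier in electronic energy above the complex of the two partners at PBE0-D3(BJ)/def2-SVP//B3LYP-D3(BJ)/def2-SVP in the gas phase that comes to 17.0 kcal/mol. The remaining level returns a barrier in electronic energy above the complex of the two partners at M06-2X/6-311+G(d,p)//B3LYP-D3(BJ)/def2-SVP in the gas phase that comes to 23.9 kcal/mol.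

The energy between the complex and the ring product comes next. The calculation finds a -66.0 kcal/mol reaction energy in electronic energy between the minima at the two ends of the path at B3LYP-D3(BJ)/def2-SVP in the gas phase. Beside it stands a -65.7 kcal/mol reaction energy in electronic energy between the minima at the two ends of the path at B3LYP/def2-SVP//B3LYP-D3(BJ)/def2-SVP in the gas phase. Then comes a -76.1 kcal/mol reaction energy in electronic energy between the minima at the two ends of the path at PBE0-D3(BJ)/def2-SVP//B3LYP-D3(BJ)/def2-SVP in the gas phase. The series closes with a -66.2 kcal/mol reaction energy in electronic energy between the minima at the two ends of the path at M06-2X/6-311+G(d,p)//B3LYP-D3(BJ)/def2-SVP in the gas phase.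

The shifts of the barrier against the level of the geometries are taken in the same order. Going from B3LYP-D3(BJ)/def2-SVP to B3LYP/def2-SVP//B3LYP-D3(BJ)/def2-SVP, in electronic energy in the gas phase, raises the barrier, counted from the complex of the two partners, by 1.1 kcal/mol. Going from B3LYP-D3(BJ)/def2-SVP to PBE0-D3(BJ)/def2-SVP//B3LYP-D3(BJ)/def2-SVP, in electronic energy in the gas phase, moves the barrier, counted from the complex of the two partners, by 1.0 kcal/mol, which counts as about the same. Going from B3LYP-D3(BJ)/def2-SVP to M06-2X/6-311+G(d,p)//B3LYP-D3(BJ)/def2-SVP, in electronic energy in the gas phase, raises the barrier, counted from the complex of the two partners, by 5.9 kcal/mol.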